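What does "the barrier" mean for the step `N#CC[C:8]#[N+:4][S-:7].C[C:2](C)=[N:3]C1CC1>>C[C:2]1(C)[C:8](CC#N)=[N:4][S:7][N:3]1C1CC1`, and which numbers can be quoted for its one saddle point?

C8-C2 forms and S7-N3 forms; no bond breaks as drawn. In the same step C2-N3 drops to a single bond, and C8-N4, drawn triple on the left, is drawn double on the right. The new ring holds C2, C8, N4, S7 and N3, with two methyl groups on C2, the cyclopropyl group on N3 and the cyanomethyl group on C8. On the left, N4 carries a formal positive charge and S7 a formal negative one; on the right both are uncharged. As drawn, from left to right, this step is a 1,3-dipolar cycloaddition of a nitrile sulfide to an imine. This way round is one of two ways in which these two partners could add; calculation alone does not settle which way such partners take in an experiment.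

Two questions are open. How high does the saddle point stand above the separated molecules? How far does that figure move with the kind of energy and with the level of theory?

Throughout, unless the sentence names something else, read every energy as electronic energy at ωB97M-V/def2-TZVP on geometries from B3LYP-D3(BJ)/def2-SVP in the gas phase and every barrier as measured from the separated molecules. The starting figure is a barrier of 16.5 kcal/mol at ωB97M-V/def2-TZVP//B3LYP-D3(BJ)/def2-SVP in the gas phase, in electronic energy, above the separated molecules.

The kinds of energy come next, one term at a time. The first correction brings a barrier of 17.5 kcal/mol at ωB97M-V/def2-TZVP//B3LYP-D3(BJ)/def2-SVP in the gas phase, in electronic energy with zero-point energy, above the separated molecules. As a shift, going from electronic energy to electronic energy with zero-point energy at B3LYP-D3(BJ)/def2-SVP in the gas phase moves the barrier, counted from the separated molecules, by 1.0 kcal/mol: the two values count as about the same. The next kind brings a barrier of 16.8 kcal/mol at ωB97M-V/def2-TZVP//B3LYP-D3(BJ)/def2-SVP in the gas phase, in enthalpy, above the separated molecules. As a shift, going from electronic energy to enthalpy at B3LYP-D3(BJ)/def2-SVP in the gas phase moves the barrier, counted from the separated molecules, by 0.3 kcal/mol: the two values count as about the same.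

For the free energy, the step has a barrier of 31.3 kcal/mol at ωB97M-V/def2-TZVP//B3LYP-D3(BJ)/def2-SVP in the gas phase, in free energy (harmonic, 1 atm), above the separated molecules. Here going from electronic energy to free energy (harmonic, 1 atm) at B3LYP-D3(BJ)/def2-SVP in the gas phase raises the barrier, counted from the separated molecules, by 14.8 kcal/mol. A different treatment of the low modes brings a barrier of 31.8 kcal/mol at ωB97M-V/def2-TZVP//B3LYP-D3(BJ)/def2-SVP in the gas phase, in free energy (low modes after Grimme, 1 atm), above the separated molecules, and going from electronic energy to free energy (low modes after Grimme, 1 atm) at B3LYP-D3(BJ)/def2-SVP in the gas phase raises the barrier, counted from the separated molecules, by 15.3 kcal/mol.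

A standard state fixes the reference to which a free energy refers, and for dissolved molecules that reference is a molar concentration in place of a gas at atmospheric pressure. With that reference the calculation has a barrier of 29.4 kcal/mol at ωB97M-V/def2-TZVP//B3LYP-D3(BJ)/def2-SVP in the gas phase, in free energy (harmonic, 1 M), above the separated molecules, and going from electronic energy to free energy (harmonic, 1 M) at B3LYP-D3(BJ)/def2-SVP in the gas phase raises the barrier, counted from the separated molecules, by 12.9 kcal/mol. The low-mode treatment then brings a barrier of 29.9 kcal/mol at ωB97M-V/def2-TZVP//B3LYP-D3(BJ)/def2-SVP in the gas phase, in free energy (low modes after Grimme, 1 M), above the separated molecules, and going from electronic energy to free energy (low modes after Grimme, 1 M) at B3LYP-D3(BJ)/def2-SVP in the gas phase raises the barrier, counted from the separated molecules, by 13.4 kcal/mol.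

Now the level of theory, on unchanged geometries. Keeping the structures of the saddle point and of the minima on both sides as B3LYP-D3(BJ)/def2-SVP gave them, the barrier in electronic energy above the separated molecules in the gas phase is 10.6 kcal/mol at B3LYP-D3(BJ)/def2-SVP, 16.5 kcal/mol at M06-2X/6-31G(d), 18.5 kcal/mol at M06-2X/def2-TZVP, 13.1 kcal/mol at PBE0-D3(BJ)/def2-TZVP and 16.5 kcal/mol at ωB97M-V/def2-TZVP. Taken one by one against the level of the geometries, from B3LYP-D3(BJ)/def2-SVP to M06-2X/6-31G(d)//B3LYP-D3(BJ)/def2-SVP the barrier, counted from the separated molecules, rises by 5.9 kcal/mol; both barriers are in electronic energy in the gas phase. Likewise, from B3LYP-D3(BJ)/def2-SVP to M06-2X/def2-TZVP//B3LYP-D3(BJ)/def2-SVP the barrier, counted from the separated molecules, rises by 7.9 kcal/mol; both barriers are in electronic energy in the gas phase. In the last comparison, from B3LYP-D3(BJ)/def2-SVP to PBE0-D3(BJ)/def2-TZVP//B3LYP-D3(BJ)/def2-SVP the barrier, counted from the separated molecules, rises by 2.5 kcal/mol; both barriers are in electronic energy in the gas phase.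

The path ends in the ring product. The step has a reaction energy of -22.5 kcal/mol at B3LYP-D3(BJ)/def2-SVP in the gas phase, in electronic energy, between the minima at the two ends of the path. It also has a reaction energy of -34.9 kcal/mol at ωB97M-V/def2-TZVP//B3LYP-D3(BJ)/def2-SVP in the gas phase, in electronic energy, between the minima at the two ends of the path.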